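Here is the reaction I am working through, `C[c:4]1[n:6][cH:3][cH:11][n:8][n:5]1.CS[C:2](C)=[CH2:10]>>CS[C@@:2]1(C)[C@:4]2(C)[N:6]=[CH:3][C@@H:11]([N:8]=[N:5]2)[CH2:10]1`: which bonds have to be made and broken, and how high is the barrier?

Start with the new bonds: C4-C2 forms and C11-C10 forms. No bond breaks outright, and every atom of both molecules stays in the product; the remaining changes are changes of bond order.

Now look at what is drawn. `C[c:4]1[n:6][cH:3][cH:11][n:8][n:5]1` is a six-membered ring of C4, N6, C3, C11, N8 and N5, with a methyl group on C4 and a hydrogen each on C3 and C11. `[CH2:10]=[C:2](C)SC` carries a methylthio group and a methyl group on C2, and C10 is a methylene end joined to C2 by a double bond. C4 and C11 stand opposite each other in the ring, with N6 and C3 along one arc and N5 and N8 along the other. The two alkene carbons span those ring atoms: C2 attaches at C4, and C10 attaches at C11. C2-C10 drops to a single bond.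

Then follow the ring bonds. C4 takes a new carbon neighbour and has four single bonds in the product, to its methyl group, C2, N5 and N6, so C4-N5 drops to a single bond and C4-N6 drops to a single bond. C11 likewise has single bonds to C3, N8, C10 and its hydrogen, so N8-C11 drops to a single bond and C3-C11 drops to a single bond. That leaves two double bonds in the old ring: N5-N8 rises to a double bond and N6-C3 rises to a double bond.

The product as drawn is a bicycle, with C4 and C11 joined by three two-atom bridges: N5 and N8, N6 and C3, C2 and C10. All these changes belong to one step, so the question of height concerns one saddle point.

No structure was relaxed in a solvent: each number there rests on single points at the gas-phase geometries and is set against the gas phase; energies are electronic, at B3LYP-D3(BJ)/def2-SVP, the barrier counted from the complex of the two partners; 0.5 kcal/mol or less counts as about the same. The calculation gives this step a barrier of 27.2 kcal/mol in the gas phase. Acetonitrile lowers the barrier by 1.3 kcal/mol in the conductor-like model and lowers it by 1.2 kcal/mol in SMD. Toluene lowers the barrier by 0.6 kcal/mol in the conductor-like model and lowers it by 0.1 kcal/mol in SMD: the second counts as about the same as in the gas phase. Acetonitrile leaves the barrier 0.7 kcal/mol below where toluene leaves it, both in the conductor-like model. By charge is meant the IAO charge. The labelled atoms are the ring atoms C4, N6, C3, C11, N8 and N5 of `C[c:4]1[n:6][cH:3][cH:11][n:8][n:5]1` and the alkene carbons C2 and C10 of `[CH2:10]=[C:2](C)SC`, and at them C4-C2 forms, C11-C10 forms, C2-C10 drops to a single bond, C4-N5 drops to a single bond, C4-N6 drops to a single bond, N8-C11 drops to a single bond, C3-C11 drops to a single bond, N5-N8 rises to a double bond and N6-C3 rises to a double bond. The labelled atoms bear 0.11 e less charge, whatever its sign, at the transition state than at the reactant end of the path. Of every 100 steps computed alike whose labelled atoms bear over 0.10 e less charge, signs aside, at the transition state, acetonitrile in the conductor-like model lowers the barrier in 31, leaves it about the same in 37 and raises it in 32: this step is one of the 31 with the lower barrier; in SMD acetonitrile lowers this step's barrier.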